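Reaction to keep in view: `O=[C:4]([N:1]=[N+:8]=[N-:3])[CH2:9]CC(F)F>>[N:3]#[N:8].O=[C:4]=[N:1][CH2:9]CC(F)F`. Start with what sits at the reacting atoms. C4 is a carbonyl carbon: it carries the unlabelled oxygen by a double bond, the azide chain through N1, and the methylene carbon C9. N1 is the inner nitrogen of that chain, with C4 and N8 as its only neighbours. N8 is the middle nitrogen and carries the formal plus charge. N3 is the terminal nitrogen, carries the formal minus charge and has N8 as its only neighbour. C9 holds two hydrogens and a further methylene group, and that group leads on to a carbon with two fluorines and one hydrogen, the difluoromethyl group. This fluorine-bearing carbon stands two bonds from C9 and is unlabelled, like the whole chain beyond C9, which is drawn the same on both sides. As drawn, from left to right, this step is a Curtius rearrangement. The left side is one molecule, an acyl azide. The right side is two molecules: dinitrogen, `[N:3]#[N:8]`, and the isocyanate `O=[C:4]=[N:1][CH2:9]CC(F)F`. Two bonds break: C9-C4, which ties the alkyl chain to the carbonyl carbon, and N1-N8, which ties the inner nitrogen to the rest of the azide chain. One bond forms: C9-N1, which puts the alkyl chain on nitrogen. C4-N1 rises to a double bond, and N8-N3 rises to a triple bond. C4 now has two neighbours, the oxygen and N1, each joined by a double bond, and N1 bears C4 and C9. N8 and N3 are bonded only to each other, and both formal charges are gone.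

B3LYP-D3(BJ)/def2-SVP for energies, geometries and harmonic frequencies alike, an ideal gas at 298.15 K and 1 atm; in this class one molecule passes through the saddle point, and barriers count from the reactant at its lowest located minimum. Added here are the changes in zero-point energy and thermal enthalpy and the entropy term, which is minus the temperature times the change in entropy. 37.3 kcal/mol in electronic energy, 33.7 kcal/mol in free energy: a correction of -3.6 kcal/mol. The entropy term alone comes to -1.1 kcal/mol: a single molecule keeps its translation and nearly all its rotation on the way to the saddle point. Over 220 counted reactions of the class: a median of -3.6 kcal/mol, -4.9 kcal/mol to -3.1 kcal/mol for four in five; here it lies inside that range. For a further reaction of the class: its electronic barrier less 3.6 kcal/mol, margin 1.3 kcal/mol: enough in at least four of five counted reactions. Here: 33.7 kcal/mol with the median correction, 33.7 kcal/mol by the calculation: 0.0 kcal/mol apart, inside the margin. B3LYP-D3(BJ)/def2-SVP puts this step's electronic barrier too high: on the same geometries ωB97M-V/def2-TZVP gives 28.4 kcal/mol.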